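`Br[c:3]1o[cH:9][cH:2][cH:1]1.c1csc([CH:6]=[O:5])c1>>Br[C@:3]12O[C@H:9]([CH:2]=[CH:1]1)[O:5][C@H:6]2c1cccs1` Of the aldehyde group on the thiophene ring, is it the carbon or the oxygen whose charge turns more negative than that of any other reacting atom on the way to the transition state? As drawn, a furan ring with a bromine atom next to its ring oxygen meets a thiophene that bears an aldehyde group, and the product is a bicycle with two oxygen bridges. Two bonds form, C3-C6 and C9-O5, and none breaks. On the names of the two molecules, partner A is `Br[c:3]1[cH:1][cH:2][cH:9]o1`, which bears C1, C2, C3 and C9, and partner B is `[O:5]=[CH:6]c1cccs1`, which bears O5 and C6. The reacting atoms close a ring of six atoms at the exo transition state, and where the path begins, the two partners lie side by side in one complex.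

The IAO charges on the labelled atoms, at B3LYP-D3(BJ)/def2-SVP, in e, each at the reactant end of the path, at the transition state and at the product end: C3 0.07, 0.07, 0.14; C1 -0.21, -0.14, -0.15; C2 -0.19, -0.17, -0.16; C9 0.03, 0.20, 0.26; C6 0.24, 0.11, 0.07; O5 -0.40, -0.45, -0.40. For the aldehyde group the result is that among the labelled atoms C6 has become more negative by 0.13 e on the way to the transition state, more than any other. C6 is the aldehyde carbon, joined to the thiophene ring and double-bonded to O5 in the drawing. On the furan ring, the largest shift toward positive charge among the labelled atoms on the way to the transition state is C9's: 0.17 e. C9 is the ring carbon with a hydrogen that sits beside the furan oxygen, across that oxygen from the carbon with the bromine. For the furan ring with its bromine taken whole, partner A as a whole bears a net charge of +0.24 e at the transition state: it has given up that much negative charge to the other partner.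

Again reactant end, transition state, product end of the path: the Wiberg orders (IAO basis, at B3LYP-D3(BJ)/def2-SVP) of the bonds that change: C3-C6 0.01, 0.50, 0.90; C9-O5 0.01, 0.48, 0.91; C1-C2 1.25, 1.64, 1.90; C3-C1 1.59, 1.19, 0.99; C2-C9 1.64, 1.18, 0.98; C6-O5 1.82, 1.29, 0.94. A synchronicity of 1 would mean that the bonds that form or break (C3-C6 and C9-O5) have all gone through the same share of their change in bond order at the transition state; it is 0.98, and the bonds that only change their order are not counted in it. Added up over the changing bonds that end at one atom, the Wiberg orders at the reactant end of the path, at the transition state and at the product end come to: C6 (C3-C6 and C6-O5): 1.83, 1.79, 1.84, the same within 0.10 at all three; C9 (C9-O5 and C2-C9): 1.65, 1.66, 1.89, at the transition state neither lowest nor highest by as much as 0.10. For the closure of C3-C6 and C9-O5 the calculation gives a barrier of 26.3 kcal/mol in electronic energy above the separated molecules at ωB97M-V/def2-TZVP//B3LYP-D3(BJ)/def2-SVP in the gas phase.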